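`C/[N:7]=[N+:5](\C)[N-:1]C(=O)C(F)(F)F.FC(F)(F)[C:8]#[C:2]C(F)(F)F`

Two bonds have to be made, N7-C8 and N1-C2, and as drawn nothing has to be broken outright: both new bonds form in the same step, each running from one end of a three-nitrogen chain to one carbon of a triple bond. In that step N7-N5 drops to a single bond, and C8-C2 goes from a triple bond to a double bond.

The three-nitrogen chain is `C/[N:7]=[N+:5](\C)[N-:1]C(=O)C(F)(F)F`. Reading along it, N7 carries a methyl group and is double-bonded to N5. The central nitrogen, N5, carries the formal plus charge and a second methyl group. At the other end, N1 carries the formal minus charge and a trifluoroacetyl group, attached through its carbonyl carbon.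

The other molecule is `FC(F)(F)[C:8]#[C:2]C(F)(F)F`. C8 and C2 are the two carbons of its triple bond, and each carries a trifluoromethyl group, so the two ends are alike as drawn and there is one way for the pieces to come together. Neither carbon has a hydrogen on it.

The product is `C[N:7]1[N:5](C)[N:1](C(=O)C(F)(F)F)[C:2](C(F)(F)F)=[C:8]1C(F)(F)F`, a five-membered ring of three nitrogens and two carbons, with no formal charge left on it. Going round the ring, one meets N7, N5, N1, C2 and C8 in turn, so the three nitrogens stand in an unbroken row. Every group stays on the atom that brought it: the methyl groups on N7 and N5, the trifluoroacetyl group on N1, and the trifluoromethyl groups on C2 and C8. Those two ring carbons now share the ring's one double bond, and the carbonyl of the trifluoroacetyl group stays as drawn, outside the ring.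

36 reactions that we have computed ourselves make up a card of this reaction's class: each, as drawn, a 1,3-dipolar cycloaddition of an azimine to an alkyne, each with a path that joins its two ends; all of them pair an azimine with an internal alkyne or ethyne. A barrier counts from the separated molecules; all energies are electronic, at ωB97M-V/def2-TZVP//B3LYP-D3(BJ)/def2-SVP in the gas phase. The card's median barrier is 13.7 kcal/mol, and eight of ten of its barriers lie between 8.0 kcal/mol and 21.5 kcal/mol. The card's test on itself: each member is left out in turn and given the median of the others; the mean absolute error is 3.5 kcal/mol, and 53% of the estimates lie within two kcal/mol. Made without this reaction, the estimate is 13.8 kcal/mol. The barrier from the calculation itself is 5.6 kcal/mol. This barrier lies under the lower end of the span in which eight of ten of the card's barriers lie. The estimate came out 8.2 kcal/mol too high, a miss larger than the card's mean error of 3.5 kcal/mol. At the saddle point, for N7-C8 eight of ten of the card's reactions have 2.08 Å to 2.20 Å, the card estimates 2.15 Å, and the calculation gives 2.20 Å; for N1-C2 eight of ten of the card's reactions have 2.12 Å to 2.22 Å, the card estimates 2.19 Å, and the calculation gives 2.11 Å. By how far its bonds have changed, this is an early transition state.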